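Notes for later, one fork to keep straight. All four paths start from the same two molecules, `C[CH:6]=[N+:3]=[N-:7]` and `C/[CH:9]=[CH:4]/CO`. In the diazo compound C6 carries the methyl group, N3 is the middle nitrogen and N7 the terminal one. In the alkene C9 carries the methyl group and C4 the hydroxymethyl group, and the two groups are drawn trans across the double bond. Two bonds form on each path, and a ring of five atoms closes: C6, N3, N7 and the two alkene carbons.

What differs is the pairing of the atoms and the configuration. On path 2 and path 1, C6-C9 forms and N7-C4 forms, drawn here for path 2: `C[CH:6]=[N+:3]=[N-:7].C/[CH:9]=[CH:4]/CO>>C[C@H:6]1[N:3]=[N:7][C@@H:4](CO)[C@@H:9]1C`. That puts the hydroxymethyl group on the ring carbon joined to N7, in `C[C@H:9]1[C@H:4](CO)[N:7]=[N:3][C@@H:6]1C` and `C[C@@H:9]1[C@H:6](C)[N:3]=[N:7][C@H:4]1CO`. These two products differ in the configuration at C6. On path 4 and path 3 the pairing swaps: C6-C4 forms and N7-C9 forms. Now the ring carbon joined to N7 carries the methyl group from the alkene, in `C[C@@H:9]1[N:7]=[N:3][C@H:6](C)[C@H:4]1CO` and `C[C@@H:6]1[N:3]=[N:7][C@@H:9](C)[CH:4]1CO`. Here too the products differ at C6, and the path 3 product is drawn with no configuration at C4. On all four paths C6-N3 drops to a single bond, and so does the bond between the two alkene carbons.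

Open questions: how far have the new bonds come at each transition state, how high is each barrier from the shared starting point, and what else goes along with those barriers?

A convention to keep in mind: bond orders are Wiberg bond orders in the IAO basis and charges are IAO charges, at B3LYP-D3(BJ)/def2-SVP. At the transition state the reacting atoms form a ring of five atoms on every path. Take path 2: C6-C9 stands at 35% of its change in bond order at the transition state of path 2, and N7-C4 stands at 28% of its change in bond order. Then path 1: C6-C9 stands at 35% of its change in bond order at the transition state of path 1, and N7-C4 stands at 30% of its change in bond order. The swapped pairing comes next. On path 4, C6-C4 stands at 34% of its change in bond order at the transition state of path 4, and N7-C9 stands at 29% of its change in bond order. C6-C4 and N7-C9 are about equally far along at the transition state of path 4. On path 3, C6-C4 stands at 35% of its change in bond order at the transition state of path 3, and N7-C9 stands at 30% of its change in bond order. C6-C4 and N7-C9 are about equally far along at the transition state of path 3. Where on the way from reactants to products do these saddle points lie? The transition state is early in all four paths.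

What do the two alkene carbons carry at the saddle point? Path 2 has -0.18 e on C4 at the transition state of path 2 and -0.14 e on C9. Path 4 has -0.17 e on C4 at the transition state of path 4 and -0.15 e on C9.

Now the energies. From here on, the setting, unless another is named: electronic energy, ωB97M-V/def2-TZVP//B3LYP-D3(BJ)/def2-SVP, the gas phase, with a barrier measured from the separated molecules. With the C6-C9 pairing, path 2 has a 14.5 kcal/mol barrier in electronic energy above the separated molecules at ωB97M-V/def2-TZVP//B3LYP-D3(BJ)/def2-SVP in the gas phase on path 2. Path 1, with the same new bonds, comes to a 15.6 kcal/mol barrier in electronic energy above the separated molecules at ωB97M-V/def2-TZVP//B3LYP-D3(BJ)/def2-SVP in the gas phase on path 1. With the C6-C4 pairing, path 4 shows a 14.6 kcal/mol barrier in electronic energy above the separated molecules at ωB97M-V/def2-TZVP//B3LYP-D3(BJ)/def2-SVP in the gas phase on path 4. Path 3 has a 16.0 kcal/mol barrier in electronic energy above the separated molecules at ωB97M-V/def2-TZVP//B3LYP-D3(BJ)/def2-SVP in the gas phase on path 3. The four barriers cover a range of 1.5 kcal/mol between the lowest and the highest value of the barrier in electronic energy above the separated molecules at ωB97M-V/def2-TZVP//B3LYP-D3(BJ)/def2-SVP in the gas phase in the series.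

For the verdict, set path 2 beside path 4. The barrier in electronic energy above the separated molecules at ωB97M-V/def2-TZVP//B3LYP-D3(BJ)/def2-SVP in the gas phase of path 4 and that of path 2 lie 0.1 kcal/mol apart, which counts as about the same, and path 2 and path 4 lie too close to name a winner.

The other pairs, one at a time. Within the C6-C9 pairing, going from path 2 to path 1 raises the barrier in electronic energy above the separated molecules at ωB97M-V/def2-TZVP//B3LYP-D3(BJ)/def2-SVP in the gas phase by 1.1 kcal/mol, from 14.5 kcal/mol to 15.6 kcal/mol. Between the pairings, the barrier in electronic energy above the separated molecules at ωB97M-V/def2-TZVP//B3LYP-D3(BJ)/def2-SVP in the gas phase on path 2, 14.5 kcal/mol, is lower than that on path 3, 16.0 kcal/mol. Path 1 and path 4 make another cross pair: the barrier in electronic energy above the separated molecules at ωB97M-V/def2-TZVP//B3LYP-D3(BJ)/def2-SVP in the gas phase on path 1, 15.6 kcal/mol, and that on path 4, 14.6 kcal/mol, are about the same. Path 3 beside path 1: the barrier in electronic energy above the separated molecules at ωB97M-V/def2-TZVP//B3LYP-D3(BJ)/def2-SVP in the gas phase on path 3, 16.0 kcal/mol, and that on path 1, 15.6 kcal/mol, are about the same.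

Now the reaction energies. In rising order of the reaction energy in electronic energy between the separate, relaxed molecules of the two sides at ωB97M-V/def2-TZVP//B3LYP-D3(BJ)/def2-SVP in the gas phase: path 2, -43.8 kcal/mol; path 1, -42.7 kcal/mol, and path 4, -42.3 kcal/mol, about the same; path 3, -41.0 kcal/mol. Does the reaction energy go along with the barrier here? Among the four paths, in every pair that differs in both, the lower barrier in electronic energy above the separated molecules at ωB97M-V/def2-TZVP//B3LYP-D3(BJ)/def2-SVP in the gas phase goes with the lower reaction energy between the separate, relaxed molecules of the two sides.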